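Look first at what is drawn. The azide `CS(=O)(=O)[N:7]=[N+:4]=[N-:5]` carries a methylsulfonyl group on N7, and N7 is joined through N4 to the terminal N5. The alkene `CC/[CH:6]=[CH:9]\C` is a cis alkene with one substituent on each carbon: C6 bears an ethyl group and C9 bears a methyl group. Each of those two carbons also keeps one hydrogen. The two ends of the azide are plainly different, one bearing the sulfonyl group and the other bearing nothing, while the two ends of the alkene differ by one methylene unit in the side chain.

Each end of the azide must bond to one alkene carbon, and a five-membered ring of three nitrogens and two carbons closes. There are two ways to pair the ends. Path 1 is `CS(=O)(=O)[N:7]=[N+:4]=[N-:5].CC/[CH:6]=[CH:9]\C>>CC[C@H:6]1[N:5]=[N:4][N:7](S(C)(=O)=O)[C@H:9]1C`: N7-C9 forms and N5-C6 forms. Path 2 is `CS(=O)(=O)[N:7]=[N+:4]=[N-:5].CC/[CH:6]=[CH:9]\C>>CC[C@H:6]1[N:7](S(C)(=O)=O)[N:4]=[N:5][C@H:9]1C`: N7-C6 forms and N5-C9 forms. In path 1 the sulfonyl-bearing nitrogen ends up bonded to the methyl-bearing carbon; in path 2 it ends up bonded to the ethyl-bearing carbon. In both paths C6-C9 drops to a single bond, and N7-N4 drops to a single bond.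

The forecaster reasoned that the sulfonyl group would drain density from N7 and that the alkene would act as the donor partner. The forecaster judged that the two alkene carbons were nearly equivalent. Ethyl should be a marginally stronger donor than methyl, which the forecaster thought would make C6 very slightly the more nucleophilic carbon and steer it toward N5; that is probably mistaken, since a donor usually makes the far alkene carbon, here C9, the more nucleophilic one. Ethyl should also take up marginally more room than methyl, and the forecaster reasoned that the sulfonyl group on N7 would sit more easily beside C9. The forecaster thought that both effects pointed toward path 1, and it reasoned that each came from a small difference between a methyl and an ethyl group. The forecaster expected that the two barriers would come out effectively the same, with path 1 nominally a bit lower.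

Energies are given in electronic energy at ωB97M-V/def2-TZVP//B3LYP-D3(BJ)/def2-SVP in the gas phase and a barrier is counted from the separated molecules, unless something else is named. On the two barriers, the blind forecast that the two barriers would come out about the same holds: the barrier in electronic energy above the separated molecules at ωB97M-V/def2-TZVP//B3LYP-D3(BJ)/def2-SVP in the gas phase on path 1, 17.9 kcal/mol, and that on path 2, 18.2 kcal/mol, are about the same.

Now to the two saddle points, one at a time. By bond order is meant the Wiberg bond order in the IAO basis, at B3LYP-D3(BJ)/def2-SVP. Take path 1. N7-C9 at the transition state of path 1, 2.25 Å, is longer than N5-C6, 2.14 Å. By bond order, N7-C9 stands at 28% of its change in bond order at the transition state of path 1, and N5-C6 stands at 37% of its change in bond order.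

Path 2 makes its two new bonds with the alkene carbons swapped. N5-C9 at the transition state of path 2, 2.07 Å, is shorter than N7-C6, 2.25 Å. In terms of bond order, N7-C6 stands at 28% of its change in bond order at the transition state of path 2, and N5-C9 stands at 40% of its change in bond order. Along the reaction coordinate, the transition state is early in both paths.

Back to the energies, with the two barriers set side by side: the barrier in electronic energy above the separated molecules at ωB97M-V/def2-TZVP//B3LYP-D3(BJ)/def2-SVP in the gas phase of path 2 and that of path 1 lie 0.3 kcal/mol apart, which counts as about the same. Path 1 and path 2 lie too close to name a winner.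

Next come the products, `CC[C@H]1N=NN(S(C)(=O)=O)[C@H]1C` from path 1 and `CC[C@@H]1[C@H](C)N=NN1S(C)(=O)=O` from path 2. The reaction energy in electronic energy between the separate, relaxed molecules of the two sides at ωB97M-V/def2-TZVP//B3LYP-D3(BJ)/def2-SVP in the gas phase on path 1, -33.0 kcal/mol, is lower than that on path 2, -30.8 kcal/mol.

A second pair of barriers stands beside the first: the barrier in electronic energy above the separated molecules at B3LYP-D3(BJ)/def2-SVP in the gas phase on path 1, 10.6 kcal/mol, and that on path 2, 11.0 kcal/mol, are about the same.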